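In `C/[C:1](c1ccccc1Cl)=[S+:6]\[O-:4].N#C[C:9]#[C:8]C#N>>C[C@:1]1(c2ccccc2Cl)[S:6][O:4][C:8](C#N)=[C:9]1C#N`, two new bonds have to be made, C1-C9 and O4-C8. In the same step C1-S6 drops to a single bond, and C9-C8 goes from a triple to a double bond. As drawn, from left to right, this step is a 1,3-dipolar cycloaddition of a sulfine (a thiocarbonyl oxide) to an alkyne. In the sulfine, C1 carries a methyl group and a chlorophenyl ring, and S6 links C1 to O4. In the alkyne, C8 and C9 each carry a cyano group. The formal charges on S6 and O4 are gone in the product, where C1, S6, O4, C8 and C9 make up a ring of five atoms. C1 ends as a ring atom with four different neighbours.

How high is the barrier of this step? From which point on the path is it counted, and how far does its value depend on that point? And what becomes of the number when the same structures are taken to other levels of theory?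

Before any energy is quoted, the convention needs stating: energies are given in electronic energy at ωB97M-V/def2-TZVP//B3LYP-D3(BJ)/def2-SVP in the gas phase, unless something else is named, and a barrier is counted from the separated molecules. For the saddle point of this step, the calculation arrives at a barrier in electronic energy above the separated molecules at ωB97M-V/def2-TZVP//B3LYP-D3(BJ)/def2-SVP in the gas phase that comes to 15.3 kcal/mol. The two partners also meet in a complex at the reactant end of the path, and that minimum is a second starting point. From there, the same saddle point has a barrier in electronic energy above the complex of the two partners at ωB97M-V/def2-TZVP//B3LYP-D3(BJ)/def2-SVP in the gas phase that comes to 22.1 kcal/mol. How far apart do the two zeros lie? Counted from the complex of the two partners the barrier in electronic energy at B3LYP-D3(BJ)/def2-SVP in the gas phase is 9.6 kcal/mol higher than counted from the separated molecules. Keep basis-set superposition in mind: with a double-zeta basis, partners that sit close use each other's basis functions, so the complex and the saddle point both come out a few kcal/mol too low relative to the separated molecules.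

The starting point is one thing that can be varied, and the method behind the energy is another. The structures now stay as they are, and each level of theory is applied to them anew. Across the series, keeping the structures of the saddle point and of the minima on both sides as B3LYP-D3(BJ)/def2-SVP gave them, the barrier in electronic energy above the separated molecules in the gas phase is 7.0 kcal/mol at B3LYP-D3(BJ)/def2-SVP, 7.4 kcal/mol at B3LYP-D3(BJ)/6-31G(d), 9.6 kcal/mol at M06-2X/6-31G(d), 13.5 kcal/mol at ωB97X-D/6-311+G(d,p) and 15.3 kcal/mol at ωB97M-V/def2-TZVP. What does each level do to the barrier of the level that supplied the structures? The first comparison is this one: set against B3LYP-D3(BJ)/def2-SVP, B3LYP-D3(BJ)/6-31G(d)//B3LYP-D3(BJ)/def2-SVP moves the barrier, counted from the separated molecules, by 0.4 kcal/mol, which counts as about the same, both in electronic energy in the gas phase. In the second, set against B3LYP-D3(BJ)/def2-SVP, M06-2X/6-31G(d)//B3LYP-D3(BJ)/def2-SVP raises the barrier, counted from the separated molecules, by 2.6 kcal/mol, both in electronic energy in the gas phase. In the third, set against B3LYP-D3(BJ)/def2-SVP, ωB97X-D/6-311+G(d,p)//B3LYP-D3(BJ)/def2-SVP raises the barrier, counted from the separated molecules, by 6.5 kcal/mol, both in electronic energy in the gas phase.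

There remains the question of where the step leads, once the ring has closed. The step has a reaction energy in electronic energy between the minima at the two ends of the path at ωB97M-V/def2-TZVP//B3LYP-D3(BJ)/def2-SVP in the gas phase that comes to -44.9 kcal/mol. The same path has a reaction energy in electronic energy between the minima at the two ends of the path at B3LYP-D3(BJ)/def2-SVP in the gas phase that comes to -45.8 kcal/mol.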